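`O=c1o[c:2](-c2ccccc2)[cH:7][cH:8][cH:3]1.CS[C:5]#[CH:4]>>CS[C:5]1=[CH:4][C@@:2]2(c3ccccc3)OC(=O)[C@@H:3]1[CH:8]=[CH:7]2`

`O=c1o[c:2](-c2ccccc2)[cH:7][cH:8][cH:3]1.OC[C:5]#[CH:4]>>O=C1O[C@@:2]2(c3ccccc3)[CH:7]=[CH:8][C@@H:3]1[C:5](CO)=[CH:4]2`

The two reactions drawn here belong to one class: read from left to right, each is a Diels-Alder reaction of a 2-pyrone with an alkyne.

Both reactions start from the same pyrone, which carries a phenyl group. Its six-membered ring holds five carbons and one oxygen, and a carbonyl carbon stands on one side of that oxygen. On the other side stands C2, which bears the phenyl group. From C2 the ring runs through C7 and C8 to C3, and C3 is bonded to the carbonyl carbon. The partner in both reactions is an alkyne with a hydrogen on C4 and a substituent on C5.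

Two bonds form in each reaction: C3-C5 and C2-C4. No bond breaks in either drawing. Within the old ring, C8-C7 rises to a double bond, while C3-C8 and C7-C2 each drop to a single bond. The triple bond C5-C4 becomes a double bond.

The one thing that differs is the group on C5. In the methylthio member, C5 carries a sulfur atom with a methyl group on it. In the hydroxymethyl member, C5 carries a methylene carbon with a hydroxyl group on it. Either way, the group sits directly on an atom that gains a new bond.

The products are bridged bicyclic lactones. C2 and C3 are the bridgeheads, joined by three bridges: C7 and C8, C4 and C5, and the ring oxygen with the carbonyl carbon.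

The geometries come from B3LYP-D3(BJ)/def2-SVP for both levels; all barriers here are electronic energies in the gas phase; both members' barriers are counted from the separated molecules; at 1.0 kcal/mol or less a gap counts as too close to call.

At B3LYP-D3(BJ)/def2-SVP one finds a barrier of 19.4 kcal/mol for the methylthio member and of 18.0 kcal/mol for the hydroxymethyl member, a gap of 1.4 kcal/mol with the hydroxymethyl member as the lower.

The methylthio member's barrier stands at 23.5 kcal/mol and the hydroxymethyl member's at 21.1 kcal/mol at ωB97M-V/def2-TZVP: the hydroxymethyl member has the lower barrier, by 2.4 kcal/mol.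

The barriers move by +4.1 kcal/mol for the methylthio member and by +3.1 kcal/mol for the hydroxymethyl member between B3LYP-D3(BJ)/def2-SVP and ωB97M-V/def2-TZVP; taken as the hydroxymethyl member's barrier less the methylthio member's, the gap is -1.4 kcal/mol at B3LYP-D3(BJ)/def2-SVP and -2.4 kcal/mol at ωB97M-V/def2-TZVP, a move of 1.0 kcal/mol.

With 533 pairs of 315 reactions of this class counted, by size, the median move is 4.6 kcal/mol for a barrier and 0.6 kcal/mol for a gap, and eight gaps of ten move by 1.4 kcal/mol or less; the order that is called at B3LYP-D3(BJ)/def2-SVP, in 344 pairs, stands at ωB97M-V/def2-TZVP in 251, is turned round in 14 and is too close to call in 79; the count takes in this pair too.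

Where a further pair of the class comes in, what the gap is at B3LYP-D3(BJ)/def2-SVP serves as the estimate at ωB97M-V/def2-TZVP, and eight of ten stay within 1.4 kcal/mol of that; a barrier by itself moves by 4.6 kcal/mol in the median, at least twice as far as a gap (0.6 kcal/mol); these numbers leave aside how near either level comes to the truth.

For this pair the gap's move is 1.0 kcal/mol: within the 1.4 kcal/mol that covers eight cases of ten; the hydroxymethyl member has the lower barrier at B3LYP-D3(BJ)/def2-SVP and at ωB97M-V/def2-TZVP alike: the order holds.

How often such an estimate holds was counted on some computed cases of the class; for further cases it may hold less often.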